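`CCC(=O)C[N+:2]([B-:1](F)(F)[CH2:4][CH:3]=[CH2:8])=[CH2:7]`

Two fluorines and an allyl group sit on boron B1, and the methylene carbon C7 and a ketone-bearing chain sit on nitrogen N2, in the reactant of the step drawn as `CCC(=O)C[N+:2]([B-:1](F)(F)[CH2:4][CH:3]=[CH2:8])=[CH2:7]>>CCC(=O)C[N:2]([B:1](F)F)[CH2:7][CH2:8][CH:3]=[CH2:4]`. As drawn, from left to right, this step is a transfer of the allyl group from boron to the imine carbon within the adduct of an allylborane with an imine, over a ring of six, giving an aminoborane. In the reactant, B1 and N2 are bonded to each other, B1 carries the negative formal charge, N2 carries the positive one, and N2 is doubly bonded to C7. The allyl group is attached to B1 through its methylene carbon C4; C3 is its middle carbon, and C8 is its alkene end, doubly bonded to C3. The chain on N2 is a methylene linked to the carbonyl carbon of an ethyl ketone. At the ends of the allyl group, C8-C7 forms and C4-B1 breaks. C8-C3 drops to a single bond, C3-C4 rises to a double bond, and N2-C7 drops to a single bond. The product carries a butenyl chain on N2, running through C7, C8 and C3 to the new alkene end C4, and B1 now bears two fluorines and N2, with no formal charge on either atom. On geometries from B3LYP-D3(BJ)/def2-SVP throughout: electronic energies in the gas phase, with barriers from the reactant at its lowest located minimum. This step's numbers are for its boat transition state. From M06-2X/def2-TZVP to ωB97M-V/def2-TZVP this step's barrier goes from 14.5 kcal/mol to 15.8 kcal/mol: by +1.3 kcal/mol. In its class the 192 steps computed alike have a median move of +0.9 kcal/mol; eight of ten of those steps lie between +0.5 kcal/mol and +1.2 kcal/mol: this step lies over the upper end of that span. For a next step of this class computed alike, add the class's median to its barrier at M06-2X/def2-TZVP and allow 0.4 kcal/mol either way for the barrier at ωB97M-V/def2-TZVP: no fewer than eight of ten counted steps lay within the allowance. Before anything is added, this step's two barriers stand 1.3 kcal/mol apart; adding the median gives 15.4 kcal/mol and leaves 0.4 kcal/mol: within the allowance; that allowance is the span's longer side from the median: a step can lie beyond the end nearer the median and within the allowance. The 192 steps counted include this step.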